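The two reacting molecules carry different groups at their reacting atoms: partner A is `N#Cc1ccc([N:3]=[N+:1]=[N-:5])cc1`, which bears N1, N3 and N5, and partner B is `C[C:8]1=[CH:9]C1`, which bears C8 and C9. In partner A the azide nitrogen N3 is attached to a benzene ring that holds a cyano group at the position opposite; N1 is the central nitrogen with the formal positive charge, and N5 is the terminal nitrogen with the formal negative charge. In partner B the atoms C8 and C9 are joined by the double bond of a three-membered ring; C8 bears a methyl group, C9 a hydrogen. The product `C[C@@:8]12C[C@@H:9]1[N:3](c1ccc(C#N)cc1)[N:1]=[N:5]2` shows what has to happen. N3-C9 forms and N5-C8 forms, and C9-C8 and N1-N3 each drop to a single bond. The three-membered ring stays intact and becomes fused to the new heterocycle. The reacting atoms N3, N1, N5, C8 and C9 close a ring of five atoms at the transition state.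

How long are the two new bonds there? In the optimised saddle point N5-C8 at the transition state, 2.21 Å, is shorter than N3-C9, 2.29 Å. To judge how far each has come, a convention is needed: bond orders are Wiberg bond orders in the IAO basis and charges are IAO charges, at B3LYP-D3(BJ)/def2-SVP. On that measure the bond order of N3-C9 at the transition state, 0.23, and that of N5-C8, 0.27, are about the same, and on average the two forming bonds stand at 25% of their change in bond order at the transition state. The old double bond still shows a C9-C8 bond order of 1.58. Where between reactant and product does the structure lie? By the computed bond orders, the saddle point is early, and the path has a single stage.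

Which partner gives electrons? Among the frontier orbitals, the gap from the HOMO of partner B to the LUMO of partner A at B3LYP-D3(BJ)/def2-SVP, 4.4 eV, is smaller than the gap from the HOMO of partner A to the LUMO of partner B at B3LYP-D3(BJ)/def2-SVP, 7.4 eV. The charge count at the saddle point goes the same way: partner B has given up 0.07 e of charge at the transition state.

How high is the climb, and where does the step end? For the energies, what follows is free energy (harmonic, 1 atm) at PBE0-D3(BJ)/def2-TZVP on geometries from B3LYP-D3(BJ)/def2-SVP in the gas phase wherever nothing else is named, with each barrier counted from the complex of the two partners. The calculation finds a barrier of 19.0 kcal/mol in free energy (harmonic, 1 atm) above the complex of the two partners at PBE0-D3(BJ)/def2-TZVP//B3LYP-D3(BJ)/def2-SVP in the gas phase. The step ends with a -44.6 kcal/mol reaction energy in free energy (harmonic, 1 atm) between the minima at the two ends of the path at PBE0-D3(BJ)/def2-TZVP//B3LYP-D3(BJ)/def2-SVP in the gas phase.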